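What do people mean by "the barrier" of this step, when one saddle point can be quoted as several different numbers?

Good question, and the place to begin is the drawing, ahead of any number. `Fc1ccc([C:2]#[N+:3][CH-:4]/[CH:7]=[CH:6]\[CH3:1])cc1>>Fc1ccc(/[CH:2]=[N:3]/[CH:4]=[CH:7]\[CH:6]=[CH2:1])cc1` On the left, C2 is the carbon of a triple bond to N3, and it carries a benzene ring with a fluorine atom para to it. N3 bears the formal positive charge, and C4 next to it bears the formal negative charge. From C4 the chain runs on through C7 and C6, which are joined by a double bond, to C1, a methyl carbon that holds H1. On the right, the former H1 stands on C2: H1-C2 forms and H1-C1 breaks. C1-C6 rises to a double bond, C6-C7 drops to a single bond, C7-C4 rises to a double bond, and C2-N3 drops to a double bond. As drawn, from left to right, this step is a [1,6] shift of hydrogen from a methyl group, cis to the dipole on the far carbon of the vinyl group, to the nitrile carbon of a C-vinyl nitrile ylide, giving a 2-azatriene.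

Two things stay open. How high is the saddle point above the reactant? And what happens to that height when the energy is counted in another way, or when another method is used on the same structures?

We need one convention to start from: the setting, unless another is named: electronic energy, ωB97M-V/def2-TZVP//B3LYP-D3(BJ)/def2-SVP, the gas phase, with a barrier measured from the reactant at its lowest located minimum. For this step the calculation then gives a barrier of 13.3 kcal/mol in electronic energy above the reactant at its lowest located minimum at ωB97M-V/def2-TZVP//B3LYP-D3(BJ)/def2-SVP in the gas phase. That bare number is the bottom rung of a ladder of kinds of energy, so let us climb it.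

Include the zero-point energy and the step shows a barrier of 11.2 kcal/mol in electronic energy with zero-point energy above the reactant at its lowest located minimum at ωB97M-V/def2-TZVP//B3LYP-D3(BJ)/def2-SVP in the gas phase. Moving on to enthalpy, the step has a barrier of 10.3 kcal/mol in enthalpy above the reactant at its lowest located minimum at ωB97M-V/def2-TZVP//B3LYP-D3(BJ)/def2-SVP in the gas phase. Free energy comes next, with a barrier of 12.8 kcal/mol in free energy (harmonic, 1 atm) above the reactant at its lowest located minimum at ωB97M-V/def2-TZVP//B3LYP-D3(BJ)/def2-SVP in the gas phase. At the geometry's own level, going from electronic energy to free energy (harmonic, 1 atm) at B3LYP-D3(BJ)/def2-SVP in the gas phase moves the barrier, counted from the reactant at its lowest located minimum, by 0.5 kcal/mol: the two values count as about the same.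

The low modes can also be treated differently. In the treatment after Grimme, each vibration's entropy lies between that of a harmonic oscillator and that of a free rotor, the softer the vibration the closer to the rotor, while zero-point energy and enthalpy stay harmonic. With that treatment the step has a barrier of 12.3 kcal/mol in free energy (low modes after Grimme, 1 atm) above the reactant at its lowest located minimum at ωB97M-V/def2-TZVP//B3LYP-D3(BJ)/def2-SVP in the gas phase.

The last rung is the standard state. Turning to the other standard state, the step has a barrier of 12.8 kcal/mol in free energy (harmonic, 1 M) above the reactant at its lowest located minimum at ωB97M-V/def2-TZVP//B3LYP-D3(BJ)/def2-SVP in the gas phase. The low-mode treatment at that standard state brings a barrier of 12.3 kcal/mol in free energy (low modes after Grimme, 1 M) above the reactant at its lowest located minimum at ωB97M-V/def2-TZVP//B3LYP-D3(BJ)/def2-SVP in the gas phase.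

Now the level of theory, on unchanged geometries. One set of structures, the saddle point and the minima on both sides as optimised at B3LYP-D3(BJ)/def2-SVP, gives a barrier in electronic energy above the reactant at its lowest located minimum in the gas phase of 10.5 kcal/mol at B3LYP-D3(BJ)/def2-SVP, 13.7 kcal/mol at M06-2X/6-311+G(d,p), 12.7 kcal/mol at ωB97X-D/6-311+G(d,p) and 13.3 kcal/mol at ωB97M-V/def2-TZVP. Two of those gaps deserve a line of their own. Going from B3LYP-D3(BJ)/def2-SVP to M06-2X/6-311+G(d,p)//B3LYP-D3(BJ)/def2-SVP, in electronic energy in the gas phase, raises the barrier, counted from the reactant at its lowest located minimum, by 3.2 kcal/mol. Going from B3LYP-D3(BJ)/def2-SVP to ωB97X-D/6-311+G(d,p)//B3LYP-D3(BJ)/def2-SVP, in electronic energy in the gas phase, raises the barrier, counted from the reactant at its lowest located minimum, by 2.2 kcal/mol.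

Where does the step lead? It leads to `C=C/C=C\N=C\c1ccc(F)cc1`. The path closes with a reaction energy that comes to -19.5 kcal/mol in electronic energy between the minima at the two ends of the path at B3LYP-D3(BJ)/def2-SVP in the gas phase. The same two minima have a reaction energy that comes to -24.8 kcal/mol in electronic energy between the minima at the two ends of the path at ωB97M-V/def2-TZVP//B3LYP-D3(BJ)/def2-SVP in the gas phase.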